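Groups on the reacting atoms, as drawn: `COc1ccc([C:3](=O)[O:6]/[C:9](C)=[N:2]/C)cc1>>COc1ccc([C:3](=O)[N:2](C)[C:9](C)=[O:6])cc1`. As drawn, from left to right, this step is a Mumm rearrangement.

Left side, one molecule, no partner. Start at C9: it bears a methyl group, a double bond to N2 and a single bond to O6. N2 carries a methyl group of its own and has no hydrogen. O6 bridges C9 and C3, with single bonds to both carbons. C3 is a carbonyl carbon: apart from O6 it holds a doubly bonded oxygen, which has no label, and a benzene ring. That ring has a methoxy group para to C3, so the acyl group on O6 is a para-methoxybenzoyl group. N2 and C3 share no bond in the reactant. They are three bonds apart, by way of C9 and O6. Neither side of the arrow shows a formal charge, and both sides have the same atoms.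

Four bonds change, all among these four labelled atoms. N2-C3 forms. O6-C3 breaks. C9-O6 rises to a double bond. C9-N2 drops to a single bond. The benzene ring, the methoxy group and the unlabelled carbonyl oxygen on C3 stay as they are, and each methyl group stays on its atom.

New in the product: N2 has three single bonds, to its methyl group, to C3 and to C9, so it carries two acyl groups. C9 is now the carbonyl carbon of an acetyl group, with O6 as its oxygen.

The geometries come from B3LYP-D3(BJ)/def2-SVP; the barriers, electronic energies in the gas phase, count from the reactant at its lowest located minimum. The barrier of this step: 21.9 kcal/mol at B3LYP-D3(BJ)/def2-SVP; 23.0 kcal/mol at ωB97M-V/def2-TZVP; the move, +1.1 kcal/mol. Over 39 steps of the class, computed alike, that change has a median of +1.9 kcal/mol; its middle eight tenths run from +0.8 kcal/mol to +2.7 kcal/mol: this step lies inside that span. A next step of this class computed alike: its barrier at B3LYP-D3(BJ)/def2-SVP plus the class's median, give or take 1.1 kcal/mol, is what to expect at ωB97M-V/def2-TZVP: it held in eight of ten or more of these steps. For this step the sum is 23.8 kcal/mol and the barrier at ωB97M-V/def2-TZVP 23.0 kcal/mol: 0.8 kcal/mol apart, within the allowance.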